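We have two molecules on the board, `Clc1cccc([N:1]=[N+:9]=[N-:4])c1` and `C[Se][CH:5]=[CH2:6]`. In the azide, three nitrogens stand in a row. N1 carries the aryl ring, with its chlorine meta to the nitrogen. N9 sits in the middle with the formal plus charge, and N4 at the other end bears the formal minus charge and no substituent. In the alkene, the two carbons of the double bond differ. C5 bears the methylselanyl group and one hydrogen, while C6 is a methylene end. Each molecule has two distinct ends, so two pairings are open to us.

One pairing is drawn as `Clc1cccc([N:1]=[N+:9]=[N-:4])c1.C[Se][CH:5]=[CH2:6]>>C[Se][C@H:5]1[N:4]=[N:9][N:1](c2cccc(Cl)c2)[CH2:6]1`. Here N1-C6 forms and N4-C5 forms, and the product is `C[Se][C@@H]1CN(c2cccc(Cl)c2)N=N1`, with the selenium-bearing carbon on the terminal nitrogen. The other pairing is drawn as `Clc1cccc([N:1]=[N+:9]=[N-:4])c1.C[Se][CH:5]=[CH2:6]>>C[Se][C@H:5]1[N:1](c2cccc(Cl)c2)[N:9]=[N:4][CH2:6]1`. Here N1-C5 forms and N4-C6 forms, and the product is `C[Se][C@@H:5]1[CH2:6][N:4]=[N:9][N:1]1c1cccc(Cl)c1`, with the selenium-bearing carbon bonded to the aryl-bearing nitrogen. Either way we close a five-membered ring with N9 between N1 and N4. On both paths N1-N9 drops to a single bond, and so does the carbon-carbon bond of the alkene.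

What would one look for in these structures? The forecaster reasoned that the lone pair on selenium would push electron density into the double bond. The forecaster reasoned that the chlorinated ring would pull density from the azide and lower its empty orbital. The forecaster expected that the decisive interaction would be between the filled orbital of the alkene and the empty orbital of the azide. The forecaster judged that C6 would carry the large coefficient in the filled orbital and that N4 would carry the large coefficient in the empty one. The forecaster expected that matching these would bring C6 to N4 and C5 to N1. The forecaster expected that the substituted carbon at substituted nitrogen path would have the lower barrier. The forecaster guessed a figure for the gap between the two barriers as well.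

Energies are given in electronic energy at ωB97M-V/def2-TZVP//B3LYP-D3(BJ)/def2-SVP in the gas phase and a barrier is counted from the separated molecules, unless something else is named. On the order of the two barriers, the blind forecast that the substituted carbon at substituted nitrogen path would have the lower barrier holds: the barrier in electronic energy above the separated molecules at ωB97M-V/def2-TZVP//B3LYP-D3(BJ)/def2-SVP in the gas phase on the substituted carbon at substituted nitrogen path, 19.6 kcal/mol, is lower than that on the substituted carbon at terminal nitrogen path, 21.0 kcal/mol. The blind forecast of 2.5 kcal/mol for the gap by which the substituted carbon at substituted nitrogen path would lie below the other, both barriers taken in electronic energy above the separated molecules at ωB97M-V/def2-TZVP//B3LYP-D3(BJ)/def2-SVP in the gas phase, came out 1.1 kcal/mol too large, which counts as a hit.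

In the calculation, the barrier in electronic energy above the separated molecules at ωB97M-V/def2-TZVP//B3LYP-D3(BJ)/def2-SVP in the gas phase of the substituted carbon at substituted nitrogen path lies 1.4 kcal/mol below that of the substituted carbon at terminal nitrogen path. The substituted carbon at substituted nitrogen path is favoured over the substituted carbon at terminal nitrogen path, of the paths computed. And what of the products on the two paths? The reaction energy in electronic energy between the separate, relaxed molecules of the two sides at ωB97M-V/def2-TZVP//B3LYP-D3(BJ)/def2-SVP in the gas phase on the substituted carbon at terminal nitrogen path, -31.5 kcal/mol, and that on the substituted carbon at substituted nitrogen path, -31.9 kcal/mol, are about the same.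

Now we go to the two transition states, where the reacting atoms form a ring of five atoms on each path. We need our measures on the board for this: bond orders are Wiberg bond orders in the IAO basis and charges are IAO charges, at B3LYP-D3(BJ)/def2-SVP. We take the substituted carbon at terminal nitrogen path now. There, N1-C6 has covered 36% of the way to its product bond order at the transition state of the substituted carbon at terminal nitrogen path, and N4-C5 has covered 35% of the way to its product bond order. At the transition state of the substituted carbon at terminal nitrogen path, N1-C6 and N4-C5 are about equally far along. Then we turn to the substituted carbon at substituted nitrogen path. Here, N1-C5 has covered 26% of the way to its product bond order at the transition state of the substituted carbon at substituted nitrogen path, and N4-C6 has covered 42% of the way to its product bond order. At the transition state of the substituted carbon at substituted nitrogen path, N4-C6 is further along than N1-C5. Looking at the two paths side by side, the transition state is early in both paths.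

Let us put the charges up next, beginning with the terminal nitrogen. The charge on N4 at the transition state of the substituted carbon at terminal nitrogen path, -0.16 e, and that at the transition state of the substituted carbon at substituted nitrogen path, -0.15 e, are about the same. We move on to the alkene carbons. The selenium-bearing carbon and the methylene carbon on the substituted carbon at terminal nitrogen path show -0.24 e on C6 at the transition state of the substituted carbon at terminal nitrogen path and -0.28 e on C5, with the labels as the structures give them. On the substituted carbon at substituted nitrogen path we read -0.24 e on C5 at the transition state of the substituted carbon at substituted nitrogen path and -0.29 e on C6. That leaves the aryl-bearing nitrogen. The charge on N1 at the transition state of the substituted carbon at substituted nitrogen path, -0.21 e, is more negative than that at the transition state of the substituted carbon at terminal nitrogen path, -0.16 e.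

Does the charge on N1 at the transition state go along with the barrier here?

In this pair the lower barrier in electronic energy above the separated molecules at ωB97M-V/def2-TZVP//B3LYP-D3(BJ)/def2-SVP in the gas phase goes with the more negative charge on N1 at the transition state.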